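Here is the problem on the board. Take the step `C=[C:4]=[C:8](O)[CH:7](N)[OH:6]>>C=[C:4]([OH:6])/[C:8](O)=[CH:7]/N`, in which a hydroxyl group changes its carbon within one molecule. How high is the barrier, and what is the reaction energy? The level is B3LYP-D3/TZVP in the gas phase and the energies are given in electronic energy, unless something else is named; a barrier is counted from the reactant as the data set optimised it on its own. The energies are the RGD1 data set's own, at B3LYP-D3/TZVP; the set assigned the saddle point to this reaction with a trained classifier and reports no path followed from it at a DFT level; bond orders and charges are ours, at B3LYP-D3(BJ)/def2-SVP on the data set's geometries.

Let us read the reactant, `C=[C:4]=[C:8](O)[CH:7](N)[OH:6]`, slowly. We have an allene whose middle carbon is C4, and C4 is doubly bonded to C8. C8 carries a hydroxyl group of its own and is singly bonded to C7. C7 holds a hydrogen, an amino group and the hydroxyl oxygen O6.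

Now the product, `C=[C:4]([OH:6])/[C:8](O)=[CH:7]/N`. O6, still with its hydrogen, is attached to C4. So C4-O6 forms and C7-O6 breaks. In the drawing C8-C4 drops to a single bond, and C8-C7 rises to a double bond. The terminal methylene stays doubly bonded to C4, and the amino group stays where it was, on C7.

What kind of transition state do we need? The atoms that take part are C4, C8, C7 and O6, so they close a ring of four atoms, with the oxygen held between the two outer carbons. How long are the two contacts of that oxygen? The calculation gives C4-O6 at 1.97 Å and C7-O6 at 2.07 Å at the transition state.

How much bonding does O6 keep on either side? We need a convention for that: bond orders are Wiberg bond orders in the IAO basis and charges are IAO charges, at B3LYP-D3(BJ)/def2-SVP on the data set's geometries. With it, the saddle point shows C4-O6 with a bond order of 0.39 at the transition state and C7-O6 with a bond order of 0.36. And the carbon skeleton beneath the oxygen? There we find C8-C4 with a bond order of 1.59 and C8-C7 with a bond order of 1.13.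

How far has each bond to oxygen changed? On that: C4-O6 has made 36% of its change in bond order, and C7-O6 has made 62% of its change in bond order. Where does the saddle point then stand between the two sides? The calculation says that the transition state is central.

Does the oxygen carry charge while it is held between the carbons? We get -0.67 e on O6 at the transition state, beside 0.10 e on C4 and 0.13 e on C7.

Now the question we were asked: how high is the climb? The calculation gives a 47.6 kcal/mol barrier in electronic energy at B3LYP-D3/TZVP in the gas phase (above the reactant as the data set optimised it on its own). And how do the two sides compare in energy? It gives a reaction energy of -22.1 kcal/mol in electronic energy at B3LYP-D3/TZVP in the gas phase (between the molecules of the two sides, each as the data set optimised it on its own). For the way back we have a reverse barrier of 69.6 kcal/mol in electronic energy at B3LYP-D3/TZVP in the gas phase (above the product as the data set optimised it on its own).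

In short: a barrier of 47.6 kcal/mol in electronic energy at B3LYP-D3/TZVP in the gas phase (above the reactant as the data set optimised it on its own); a reaction energy of -22.1 kcal/mol in electronic energy at B3LYP-D3/TZVP in the gas phase (between the molecules of the two sides, each as the data set optimised it on its own).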